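Two bonds have to be made in `CC[N:6]=[N+:5]=[N-:3].C/[CH:7]=[CH:8]/OC(F)(F)F>>CC[N:6]1[N:5]=[N:3][C@H:8](OC(F)(F)F)[C@H:7]1C`, N6-C7 and N3-C8, and none has to be broken outright. C7-C8 drops to a single bond, and N6-N5 drops to a single bond. The ethyl group stays on N6, the methyl group on C7 and the trifluoromethoxy group on C8. The product ring holds five atoms: N6, N5, N3, C8 and C7.

The step drawn here, read from left to right, is a 1,3-dipolar cycloaddition of an azide to an alkene.

How high is the saddle point of this step, and how does that number move when the kind of energy, the level or the medium is exchanged? Here the level is ωB97M-V/def2-TZVP//B3LYP-D3(BJ)/def2-SVP in the gas phase, energies are told in electronic energy and a barrier is measured from the separated molecules, save where something else is named. On that footing the step has a barrier of 23.2 kcal/mol at ωB97M-V/def2-TZVP//B3LYP-D3(BJ)/def2-SVP in the gas phase, in electronic energy, above the separated molecules.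

Now the kinds of energy, one after another. Zero-point motion brings a barrier of 24.4 kcal/mol at ωB97M-V/def2-TZVP//B3LYP-D3(BJ)/def2-SVP in the gas phase, in electronic energy with zero-point energy, above the separated molecules. Put as a shift, the barrier, counted from the separated molecules, rises by 1.2 kcal/mol when electronic energy with zero-point energy takes the place of electronic energy at B3LYP-D3(BJ)/def2-SVP in the gas phase. Next comes a barrier of 23.7 kcal/mol at ωB97M-V/def2-TZVP//B3LYP-D3(BJ)/def2-SVP in the gas phase, in enthalpy, above the separated molecules. The free energy then gives a barrier of 37.4 kcal/mol at ωB97M-V/def2-TZVP//B3LYP-D3(BJ)/def2-SVP in the gas phase, in free energy (harmonic, 1 atm), above the separated molecules. A different treatment of the low modes gives a barrier of 38.1 kcal/mol at ωB97M-V/def2-TZVP//B3LYP-D3(BJ)/def2-SVP in the gas phase, in free energy (low modes after Grimme, 1 atm), above the separated molecules.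

The standard state of a free energy for dissolved species is the reference concentration at which each molecule's free energy is counted. Changing that reference gives a barrier of 35.6 kcal/mol at ωB97M-V/def2-TZVP//B3LYP-D3(BJ)/def2-SVP in the gas phase, in free energy (harmonic, 1 M), above the separated molecules. As a shift, the barrier, counted from the separated molecules, rises by 12.4 kcal/mol when free energy (harmonic, 1 M) takes the place of electronic energy at B3LYP-D3(BJ)/def2-SVP in the gas phase. With both changes in place, the step has a barrier of 36.2 kcal/mol at ωB97M-V/def2-TZVP//B3LYP-D3(BJ)/def2-SVP in the gas phase, in free energy (low modes after Grimme, 1 M), above the separated molecules.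

What do other levels make of the same geometries? In the calculation, one set of structures, the saddle point and the minima on both sides as optimised at B3LYP-D3(BJ)/def2-SVP, gives a barrier in electronic energy above the separated molecules in the gas phase of 15.9 kcal/mol at B3LYP-D3(BJ)/def2-SVP, 21.7 kcal/mol at B3LYP-D3(BJ)/def2-TZVP, 21.4 kcal/mol at M06-2X/6-311+G(d,p), 19.3 kcal/mol at M06-2X/6-31G(d) and 23.2 kcal/mol at ωB97M-V/def2-TZVP. Against the geometry's own level, in electronic energy in the gas phase, the change from B3LYP-D3(BJ)/def2-SVP to B3LYP-D3(BJ)/def2-TZVP//B3LYP-D3(BJ)/def2-SVP raises the barrier, counted from the separated molecules, by 5.8 kcal/mol. For the next level, in electronic energy in the gas phase, the change from B3LYP-D3(BJ)/def2-SVP to M06-2X/6-311+G(d,p)//B3LYP-D3(BJ)/def2-SVP raises the barrier, counted from the separated molecules, by 5.5 kcal/mol. For the remaining one, in electronic energy in the gas phase, the change from B3LYP-D3(BJ)/def2-SVP to M06-2X/6-31G(d)//B3LYP-D3(BJ)/def2-SVP raises the barrier, counted from the separated molecules, by 3.4 kcal/mol.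

Last comes the continuum medium, with two models for each of two solvents. For the one solvent, going from the gas phase to a conductor-like polarizable continuum model of acetonitrile at B3LYP-D3(BJ)/def2-SVP, in electronic energy, raises the barrier, counted from the separated molecules, by 1.2 kcal/mol. The second model of it adds this: going from the gas phase to the SMD (solvation model based on density) continuum model of acetonitrile at B3LYP-D3(BJ)/def2-SVP, in electronic energy, moves the barrier, counted from the separated molecules, by 0.3 kcal/mol: the two values count as about the same. For the other solvent, going from the gas phase to a conductor-like polarizable continuum model of toluene at B3LYP-D3(BJ)/def2-SVP, in electronic energy, moves the barrier, counted from the separated molecules, by 0.8 kcal/mol: the two values count as about the same. Its second model completes the set: going from the gas phase to the SMD (solvation model based on density) continuum model of toluene at B3LYP-D3(BJ)/def2-SVP, in electronic energy, moves the barrier, counted from the separated molecules, by 0.7 kcal/mol: the two values count as about the same.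

Where does the step lead? The path ends with a -27.1 kcal/mol reaction energy at ωB97M-V/def2-TZVP//B3LYP-D3(BJ)/def2-SVP in the gas phase, in electronic energy, between the minima at the two ends of the path. It also shows a -23.1 kcal/mol reaction energy at B3LYP-D3(BJ)/def2-SVP in the gas phase, in electronic energy, between the minima at the two ends of the path.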